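In the reaction as drawn, `O=[N+]([O-])c1ccc([C@@H:7]([CH:3]=[CH2:8])[S:2][C:9]#[N:5])cc1>>O=[N+]([O-])c1ccc(/[CH:7]=[CH:3]/[CH2:8][N:5]=[C:9]=[S:2])cc1`, C7 carries a hydrogen and three groups: a para-nitrophenyl ring, a vinyl group made up of C3 and C8, and the sulfur S2. C3, next to C7, bears one hydrogen, and C8, the terminal carbon of the vinyl group, bears two. S2 has a cyano group on its other side, with C9 bonded to S2 and N5 at the end of the group. The reactant is a thiocyanate with a stereocentre at C7, and the nitro group stands para to C7 on the benzene ring.

The cyano nitrogen N5 bonds to the vinyl terminus: N5-C8 forms, and in the same step S2-C7 breaks. The six atoms N5, C9, S2, C7, C3 and C8 make up the ring of the transition state. C3-C8 drops to a single bond, and C7-C3 rises to a double bond, drawn (E). N5-C9 goes from a triple to a double bond, and C9-S2 rises to a double bond. The product is an isothiocyanate: C8 now bears the nitrogen N5, S2 is bonded to C9 alone, and C7, with its stereocentre gone, bears the aryl ring and one hydrogen.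

35 reactions that we have computed ourselves make up a card (the numbers of one class's reactions, counted together) of this reaction's class: each is, as drawn, a [3,3]-sigmatropic rearrangement of an allylic cyanate or thiocyanate to an isocyanate or isothiocyanate; these reactions all start from an allyl thiocyanate; where a reaction has more than one path, the card counts the one that forms the new stereogenic double bond in the (E) form. At ωB97M-V/def2-TZVP//B3LYP-D3(BJ)/def2-SVP in the gas phase, all energies are electronic; a barrier counts from the minimum at the reactant end of the path. The card's barriers have a median of 22.8 kcal/mol; eight of ten lie between 22.5 kcal/mol and 25.4 kcal/mol. The card checks itself: one member is left out and estimated by the median of the rest, and so each in turn; the mean miss is 1.0 kcal/mol, and for 74% of the members the estimate comes within two kcal/mol. Left out in its turn, this reaction is given 22.8 kcal/mol. This reaction's own calculation finds a barrier of 22.8 kcal/mol. This reaction's barrier falls inside the span of eight of ten of the card's barriers. The estimate meets the calculated barrier to the tenth; the card's mean error is 1.0 kcal/mol. At the saddle point, for N5-C8 eight of ten of the card's reactions have 2.16 Å to 2.25 Å, the card estimates 2.24 Å, and the calculation gives 2.25 Å; for S2-C7 eight of ten of the card's reactions have 2.60 Å to 2.69 Å, the card estimates 2.65 Å, and the calculation gives 2.64 Å.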